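The question is how high the barrier of this step between two ketenes is, and how its value depends on where the count starts and on the level of theory.

In `CC[CH:8]=[C:2]=O` an ethyl group sits on C8, the carbon bonded to the central ketene carbon C2. In `COC=[C:9]=[O:7]` a methoxy group sits on the carbon next to the central ketene carbon C9, which also carries the oxygen O7. Two bonds form, C8-C9 and C2-O7. The product `CC[C@H]1C(=O)O/C1=C/OC` carries a four-membered lactone ring and an exocyclic double bond to the carbon bearing the methoxy group. As drawn, from left to right, this step is a [2+2] cycloaddition of two ketenes to a 4-alkylidene beta-lactone (the diketene type).

From these structures one would expect the ethyl group to make C8 a better donor. The methoxy group should make C9 a reasonable acceptor and should stabilise the developing enol ether. These effects should lower the barrier somewhat, but two closed-shell molecules would still have to distort. The forecaster reasoned that taking two pi bonds into a four-membered ring would cost energy as well. For the reaction energy, the forecaster reasoned that two new single bonds would pay, while the lactone ring should cost energy. The conjugated exocyclic double bond and the ring ester should partly make up for that cost, and the forecaster concluded that the step would run clearly downhill.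

The level is ωB97M-V/def2-TZVP//B3LYP-D3(BJ)/def2-SVP in the gas phase and the energies are given in electronic energy, unless something else is named; a barrier is counted from the separated molecules. For the step of the two ketenes, the calculation finds a barrier of 12.6 kcal/mol in electronic energy above the separated molecules at ωB97M-V/def2-TZVP//B3LYP-D3(BJ)/def2-SVP in the gas phase. On the height of this climb, the blind forecast of 26.0 kcal/mol for the barrier in electronic energy above the separated molecules at ωB97M-V/def2-TZVP//B3LYP-D3(BJ)/def2-SVP in the gas phase was 13.4 kcal/mol too high. The overall step comes with a -39.7 kcal/mol reaction energy in electronic energy between the separate, relaxed molecules of the two sides at ωB97M-V/def2-TZVP//B3LYP-D3(BJ)/def2-SVP in the gas phase. The blind forecast of -20.0 kcal/mol for the reaction energy in electronic energy between the separate, relaxed molecules of the two sides at ωB97M-V/def2-TZVP//B3LYP-D3(BJ)/def2-SVP in the gas phase was 19.7 kcal/mol too high.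

Now the starting point of the count. The two ketenes form a complex at the reactant end of the path, and from this minimum the computed value is a barrier of 16.1 kcal/mol in electronic energy above the complex of the two partners at ωB97M-V/def2-TZVP//B3LYP-D3(BJ)/def2-SVP in the gas phase. Counted from the complex of the two partners the barrier in electronic energy at B3LYP-D3(BJ)/def2-SVP in the gas phase is 5.9 kcal/mol higher than counted from the separated molecules. Keep basis-set superposition in mind: with a double-zeta basis, partners that sit close use each other's basis functions, so the complex and the saddle point both come out a few kcal/mol too low relative to the separated molecules.

The next question is what the level of theory does to the number. Keeping the structures of the saddle point and of the minima on both sides as B3LYP-D3(BJ)/def2-SVP gave them, the barrier in electronic energy above the separated molecules in the gas phase is 10.2 kcal/mol at B3LYP-D3(BJ)/def2-SVP, 11.7 kcal/mol at M06-2X/6-311+G(d,p), 10.9 kcal/mol at M06-2X/6-31G(d), 12.9 kcal/mol at M06-2X/def2-TZVP and 12.6 kcal/mol at ωB97M-V/def2-TZVP. Each of these can be read against the level of the geometry. Set against B3LYP-D3(BJ)/def2-SVP, M06-2X/6-31G(d)//B3LYP-D3(BJ)/def2-SVP moves the barrier, counted from the separated molecules, by 0.7 kcal/mol, which counts as about the same, both in electronic energy in the gas phase. In the same comparison, set against B3LYP-D3(BJ)/def2-SVP, M06-2X/6-311+G(d,p)//B3LYP-D3(BJ)/def2-SVP raises the barrier, counted from the separated molecules, by 1.5 kcal/mol, both in electronic energy in the gas phase. Likewise, set against B3LYP-D3(BJ)/def2-SVP, M06-2X/def2-TZVP//B3LYP-D3(BJ)/def2-SVP raises the barrier, counted from the separated molecules, by 2.7 kcal/mol, both in electronic energy in the gas phase.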